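`Cl[C:8](=[CH2:3])[CH:7]=[O:4].C1C[CH:6]=[CH:5]1>>Cl[C:8]1=[CH:7][O:4][C@@H:6]2CC[C@@H:5]2[CH2:3]1`

`F[C:8](=[CH2:3])[CH:7]=[O:4].C1C[CH:6]=[CH:5]1>>F[C:8]1=[CH:7][O:4][C@@H:6]2CC[C@@H:5]2[CH2:3]1`

Taken from left to right as drawn, the one reaction is a hetero-Diels-Alder reaction of a heterodiene with an alkene and so is the other.

The one change between the two structures is a single atom: chlorine in the chloro member, fluorine in the fluoro member. On the left-hand side of each reaction stand two separate molecules: cyclobutene, with its double bond between C5 and C6, and an unsaturated aldehyde, with double bonds between C3 and C8 and between C7 and O4. On the right-hand side stands one bicyclic molecule, in which a six-membered ring of C3, C8, C7, O4, C6 and C5 is fused to the four-membered ring. Two new bonds are present there, C3-C5 and O4-C6. C3-C8, C7-O4 and C5-C6 each drop to a single bond, and C8-C7 rises to a double bond. On each side the halogen stands on C8, one of the atoms whose bonds change.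

Only the medium changes; the reaction energies stay electronic and at B3LYP-D3(BJ)/def2-SVP; structures are not part of the comparison: reactants and products are the gas-phase ones in both media; a difference of 1.0 kcal/mol or less is too close to call; above that, the lower reaction energy is the more negative or less positive one; a reaction energy is, for both members, the difference between the separate, relaxed molecules of the two sides, left-hand side subtracted from right-hand side.

The chloro member has a reaction energy of -38.1 kcal/mol in the gas phase, the fluoro member one of -35.8 kcal/mol: the chloro member is lower in reaction energy by 2.3 kcal/mol.

In a conductor-like polarizable continuum model of toluene the reaction energy of the chloro member is -37.5 kcal/mol and that of the fluoro member -35.2 kcal/mol; the two differ by 2.3 kcal/mol, with the chloro member the lower.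

Subtracting the chloro member's reaction energy from the fluoro member's gives the energy of a formal exchange: the fluoro member's reaction forwards, the chloro member's backwards.

The shifts from the gas phase to the conductor-like model of toluene are +0.6 kcal/mol (the chloro member) and +0.6 kcal/mol (the fluoro member); the difference is +2.3 kcal/mol both times: unchanged to the tenth.

In this class, where 112 pairs of 141 reactions are counted, this change of medium shifts a reaction energy by 1.4 kcal/mol and the difference within a pair by 0.3 kcal/mol, median sizes; in eight pairs out of ten the difference changes by at most 0.7 kcal/mol; a lower member is named in the gas phase in 76 pairs; in the conductor-like model of toluene that member stays lower in 74, gives way in none, and the call is too close in 2; that count includes this pair.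

Looking ahead to the next pair of this class, estimate the difference in the conductor-like model of toluene by the one in the gas phase; eight times out of ten the two lie within 0.7 kcal/mol; the ranking is kept in 74 of 76 ranked pairs; single reaction energies are shifted at least twice as much, 1.4 kcal/mol against 0.3 kcal/mol in the median; agreement between the two settings is counted; the accuracy of the continuum model is a separate matter.

The rule holds exactly here: the difference is the same to the tenth at both settings; and the chloro member keeps the lower reaction energy from the gas phase to the conductor-like model of toluene.

How often such an estimate holds was counted on some computed cases of the class; for further cases it may hold less often.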